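Here is the step on the board: `O=[C:1]1[O:7][C@H:8]2[CH:9]=[CH:5][C@:3]1(Cl)[CH:2]=[C:4]2c1ccccn1>>O=[C:1]=[O:7].Cl[c:3]1[cH:5][cH:9][cH:8][c:4](-c2ccccn2)[cH:2]1`.

As drawn, from left to right, this step is a retro-Diels-Alder loss of carbon dioxide from the bicyclic adduct of a 2-pyrone and an alkyne.

The forecaster thought of the driving force before anything else. Let us read the drawing slowly to see what it saw. C1 is the carbonyl carbon of a lactone, bonded directly to C3 and through O7 to C8, so a two-atom bridge spans C3 and C8. C3 carries the chlorine and C4 carries the pyridyl group. The six-membered carbocycle runs C3, C5, C9, C8, C4, C2 and holds two double bonds as drawn, C5-C9 and C2-C4. The bonds C3-C1 and C8-O7 break, carbon dioxide leaves, and the carbocycle ends up as a benzene ring.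

The forecaster reasoned that the step would release a very stable small molecule and complete a benzene ring from a ring with two double bonds already in place. It concluded that the step would be strongly exothermic and that the transition state should sit early. The forecaster expected C3-C1 to be the more stretched of the two bonds at the saddle point. It reasoned that a carbon-carbon bond would start from a longer equilibrium length and would break readily toward a stabilised allylic fragment at C3. The forecaster judged that the lone pairs on O7 would help the carbon-oxygen bond at C8 to go, but that this bond would stretch less. The forecaster assumed that the pyridyl group on C4 would conjugate with the forming ring and that the chlorine on C3 would also ease the barrier. The forecaster concluded with one figure for the barrier and one length for each breaking bond.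

Now we turn to the calculation, and before any energy goes on the board we fix our convention: barriers are counted from the reactant at its lowest located minimum; unless something else is named they are given in electronic energy, in the gas phase, at ωB97M-V/def2-TZVP//B3LYP-D3(BJ)/def2-SVP. For the step as a whole we have a reaction energy of -45.8 kcal/mol in electronic energy between the separate, relaxed molecules of the two sides at ωB97M-V/def2-TZVP//B3LYP-D3(BJ)/def2-SVP in the gas phase. How high is the climb on the way there? The calculation gives a 20.5 kcal/mol barrier in electronic energy above the reactant at its lowest located minimum at ωB97M-V/def2-TZVP//B3LYP-D3(BJ)/def2-SVP in the gas phase. The blind forecast of 29.0 kcal/mol for the barrier in electronic energy above the reactant at its lowest located minimum at ωB97M-V/def2-TZVP//B3LYP-D3(BJ)/def2-SVP in the gas phase lies 8.5 kcal/mol over the calculated value.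

Next we look at the two breaking bonds in the geometry. The path opens with C3-C1 measuring 1.57 Å at the reactant end of the path and C8-O7 measuring 1.46 Å. The optimised transition state has C3-C1 measuring 1.83 Å at the transition state. The forecast of 2.25 Å for C3-C1 is 0.42 Å longer than the calculated value. Turning to the carbon-oxygen bond, the same structure has C8-O7 measuring 1.86 Å. The forecast of 1.95 Å for C8-O7 is 0.09 Å longer than the calculated value and counts as a hit. The guess that C3-C1 would be the more stretched of the two bonds does not hold: C8-O7 has lengthened more.

We leave the lengths now and look at the electrons, and the charges are IAO charges and the bond orders are of Wiberg's kind, in the IAO basis, at B3LYP-D3(BJ)/def2-SVP. The two bonds on their way out carry a bond order of 0.56 for C3-C1 at the transition state and a bond order of 0.49 for C8-O7. Inside the departing bridge we find a bond order of 1.40 for O7-C1. In the carbocycle, the two bonds drawn double in the reactant show a bond order of 1.72 for C5-C9 and a bond order of 1.61 for C2-C4. Around C3 the ring has a bond order of 1.10 for C3-C5 and a bond order of 1.11 for C3-C2. Around C8 it has a bond order of 1.16 for C9-C8 and a bond order of 1.13 for C8-C4.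

How far has each breaking bond come? C3-C1 stands at 35% of its change in bond order, and C8-O7 stands at 45% of its change in bond order. On average the two breaking bonds stand at 40% of their change in bond order. For the pair we also note a synchronicity of 0.87 at the transition state. The path has a single stage. On the position of the saddle point along that path: the blind forecast that the transition state would be early does not hold: the transition state is central.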